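Which bonds have to be made and broken here? Read them off the drawn step: `[CH3:8][OH:7].CC(C)[N:4]=[CH2:9]>>[CH2:8]=[O:7].CC(C)[NH:4][CH3:9]`. As drawn, from left to right, this step is an uncatalysed transfer of two hydrogens from an alcohol to an imine. On the product side you find two new bonds, H8-C9 and H7-N4, and you find H8-C8 and O7-H7 gone. What are the molecules? On the left stand methanol, `[CH3:8][OH:7]`, and an imine, `[CH2:9]=[N:4]C(C)C`; on the right stand formaldehyde, `[CH2:8]=[O:7]`, and an amine, `[CH3:9][NH:4]C(C)C`. What happens between the heavy atoms? C8-O7 rises to a double bond, and C9-N4 drops to a single bond. And what sits at the reacting atoms? In methanol, C8 carries three hydrogens, H8 among them, and O7 carries H7. In the imine, N4 bears an isopropyl group, and C9 is a methylene end. On the product side, C9 is part of a methyl group, with the former H8 as its third hydrogen, and N4 bears the former H7, that methyl group and the isopropyl group.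

The comparison is of electronic energies in the gas phase; the two levels differ in how the energy is computed, not in the structures: the geometries are those of B3LYP-D3(BJ)/def2-SVP; each reaction energy is taken between the separate, relaxed molecules of the two sides. This step's reaction energy is -3.7 kcal/mol at B3LYP-D3(BJ)/def2-SVP and -1.5 kcal/mol at B3LYP-D3(BJ)/def2-TZVP, a shift of +2.2 kcal/mol. Among the 168 steps counted for this class, the shift has its median at +2.1 kcal/mol; +1.2 kcal/mol to +3.2 kcal/mol holds eight of ten; this step is among those counted and lies inside that span. As to a further step of the class, add 2.1 kcal/mol to the value at B3LYP-D3(BJ)/def2-SVP, and the result estimates that step's reaction energy at B3LYP-D3(BJ)/def2-TZVP, usually to within 1.1 kcal/mol, that span's farthest reach from its median; what the margin covers is the shift's spread among the counted steps, not the error of either level. For this step the rule yields -3.7 kcal/mol plus 2.1 kcal/mol, that is -1.6 kcal/mol; the calculation at B3LYP-D3(BJ)/def2-TZVP has -1.5 kcal/mol, a gap of 0.1 kcal/mol, inside the margin.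

How often such an estimate holds was counted on some computed cases of the class; for further cases it may hold less often.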